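`CO[c:4]1[cH:8][cH:5]o[cH:6]1.C[CH:9]=[O:1]>>CO[C:4]1=[CH:8][C@H:5]2O[C@@H:6]1[C@@H:9](C)[O:1]2`

`CO[c:4]1[cH:8][cH:5]o[cH:6]1.FC(F)(F)[CH:9]=[O:1]>>CO[C:4]1=[CH:8][C@@H:5]2O[C@H:6]1[C@H:9](C(F)(F)F)[O:1]2`

Each of the two reactions drawn here, read from left to right, is a hetero-Diels-Alder reaction of a diene with a heterodienophile.

The single change between the two structures is the group on C9: a methyl group in the methyl member, a trifluoromethyl group in the trifluoromethyl member. C9 is the aldehyde carbon of the heterodienophile, which is acetaldehyde in the methyl member and trifluoroacetaldehyde in the trifluoromethyl member, and O1 is its oxygen. The diene is the same molecule in both members: a furan with a methoxy group on C4. Its four ring carbons, in the order C6, C4, C8, C5, make up the diene, and the ring oxygen joins C5 to C6. Two bonds form in each reaction: C6-C9 and C5-O1. No bond breaks. C6-C4 drops to a single bond, C8-C5 drops to a single bond, C9-O1 drops to a single bond, and C4-C8 rises to a double bond. The changed group sits directly on C9, an atom that gains a bond. Each product is a bridged bicycle: a six-membered ring runs through C6, C4, C8, C5, O1 and C9, and the former furan oxygen bridges C5 and C6. The methoxy group stays on C4.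

No lower barrier is named where the two lie within 1.0 kcal/mol; a barrier means, for both members, the height above the separated molecules; both kinds of energy are asked on one set of geometries, optimised at B3LYP-D3(BJ)/def2-SVP, with the harmonic frequencies from there; all barriers here come from one level, B3LYP-D3(BJ)/def2-SVP, in the gas phase; a zero-point-corrected energy holds the electronic energy and the zero-point energy of the harmonic vibrations.

In electronic energy one finds a barrier of 19.2 kcal/mol for the methyl member and of 5.8 kcal/mol for the trifluoromethyl member; the trifluoromethyl member's is the lower by 13.4 kcal/mol.

In the zero-point-corrected energy, the methyl member has a barrier of 21.4 kcal/mol and the trifluoromethyl member one of 7.8 kcal/mol: the trifluoromethyl member has the lower one, by 13.6 kcal/mol.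

The barriers move by +2.2 kcal/mol for the methyl member and by +2.0 kcal/mol for the trifluoromethyl member between electronic energy and the zero-point-corrected energy; with its sign, as the trifluoromethyl member's barrier less the methyl member's, the gap reads -13.4 kcal/mol and then -13.6 kcal/mol: a move of 0.2 kcal/mol.

Across 509 counted pairs of 516 reactions in this class, the sizes of the moves have these medians: 2.1 kcal/mol for a barrier, 0.2 kcal/mol for a gap; for eight of ten gaps the move is 0.4 kcal/mol or less; of the 357 pairs whose gap is called in electronic energy, the order is kept in the zero-point-corrected energy by 344, turned round by none and too close to call for 13; this pair is one of those counted.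

When a further pair of the class is taken up, carry the gap over from electronic energy to the zero-point-corrected energy unchanged and allow 0.4 kcal/mol, which covers eight cases of ten; the barriers themselves move at least twice as far: 2.1 kcal/mol in the median against 0.2 kcal/mol; these numbers leave aside how near the harmonic treatment comes to the truth.

This pair's own move of the gap, 0.2 kcal/mol, lies within the 0.4 kcal/mol of eight in ten; the pair's order holds: the trifluoromethyl member has the lower barrier in electronic energy and in the zero-point-corrected energy.

How often such an estimate holds was counted on some computed cases of the class; for further cases it may hold less often.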